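`Cl[C:1]1=[C:4](C2OCCO2)[O:7][C:5](=[O:10])[C:6]1=[O:3]`

Chlorine sits on C1 and a saturated five-membered ring with two oxygen atoms sits on C4, attached through the carbon between those two oxygens, in the step `Cl[C:1]1=[C:4](C2OCCO2)[O:7][C:5](=[O:10])[C:6]1=[O:3]>>[O+:10]#[C-:5].Cl[C:1]([C:4](C1OCCO1)=[O:7])=[C:6]=[O:3]`. The step drawn here, read from left to right, is a loss of carbon monoxide from a furan-2,3-dione to an alpha-oxoketene.

The reacting ring of the starting molecule `[O:10]=[C:5]1[O:7][C:4](C2OCCO2)=[C:1](Cl)[C:6]1=[O:3]` also has five members: C1, C4, O7, C5 and C6. C1 and C4 share the double bond of this ring, and O7 links C4 to C5. C5 carries O10 as a carbonyl oxygen, which makes O7, C5 and O10 a ring ester. C6 carries O3 as a ketone oxygen and joins C5 to C1, so the two carbonyl carbons are direct neighbours. C5 has only three partners, namely O7, O10 and C6, and it bears no other group. C6 likewise bears no group beyond O3. Chlorine thus stands next to the ketone carbon, while the oxygen-containing ring stands next to O7.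

Two ring bonds break: O7-C5 and C5-C6. These are the two bonds that hold C5 in the ring, so C5 departs with O10 as `[C-:5]#[O+:10]`, and the five-membered reacting ring is opened. C5-O10 becomes a triple bond, with a formal negative charge on C5 and a formal positive charge on O10. In the open-chain product `[O:3]=[C:6]=[C:1](Cl)[C:4](=[O:7])C1OCCO1`, O7-C4 rises to a double bond, C1-C4 drops to a single bond and C6-C1 rises to a double bond. C4 is now a ketone carbon that bears the saturated ring, and C1 is the chlorine-bearing carbon of the ketene. Neither the bond to chlorine nor any bond of the saturated ring stands among the changes.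

Counted from the reactant at its lowest located minimum: electronic energies, gas phase, geometries from B3LYP-D3(BJ)/def2-SVP throughout. This step's barrier is 30.1 kcal/mol at B3LYP-D3(BJ)/def2-SVP and 30.4 kcal/mol at ωB97M-V/def2-TZVP: it moves by +0.3 kcal/mol. Among the 219 steps of its class computed alike the median move is -0.5 kcal/mol; between -2.4 kcal/mol and +0.3 kcal/mol lie eight of ten: this step lies at the upper edge of that span. The class's median move, -0.5 kcal/mol, is small: what counts on a next step of this class computed alike is the allowance: the barrier at B3LYP-D3(BJ)/def2-SVP with the median added came within 1.9 kcal/mol of the barrier at ωB97M-V/def2-TZVP in eight of ten or more of these steps. For this step too the sum came within the allowance: 29.6 kcal/mol, 0.8 kcal/mol from its barrier at ωB97M-V/def2-TZVP.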